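`C/[N:5]=[N+:7](\C)[N-:4]C(=O)C(F)(F)F.C[C:1]([N+](=O)[O-])=[CH2:8]`

How do these two molecules join up, and in what order do the new bonds appear?

Start with the ring of five atoms in which the bonds change: N5, N7 and N4 of one molecule, C1 and C8 of the other. The reaction as drawn is `C/[N:5]=[N+:7](\C)[N-:4]C(=O)C(F)(F)F.C[C:1]([N+](=O)[O-])=[CH2:8]>>C[N:5]1[N:7](C)[N:4](C(=O)C(F)(F)F)[C@:1](C)([N+](=O)[O-])[CH2:8]1`. The step drawn here, read from left to right, is a 1,3-dipolar cycloaddition of an azimine to an alkene. The three nitrogens form the chain of the azimine. N5 carries a methyl group and is doubly bonded to N7, which has a methyl group of its own and a formal positive charge; N4 carries a formal negative charge and the trifluoroacetyl group. In the alkene, C1 carries a methyl group and the nitro group, and C8 is the methylene end. Reading across to the right-hand side, two bonds form, N5-C8 and N4-C1, and the five atoms close into a ring. N5-N7 drops to a single bond, and so does C8-C1. The drawing leaves open what happens between its two sides, so let us walk along the path.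

For what comes next, the bond orders are of Wiberg's kind, in the IAO basis. In this account, energies are given in electronic energy at B3LYP-D3(BJ)/def2-SVP in the gas phase, unless something else is named, and a barrier is counted from the complex of the two partners.

Where on the way does the transition state lie? The transition state comes at 42% of the stretch of the path in which the bonds change. How far have the forming bonds come there, judged by their bond orders? The two forming bonds have made 36% of their change in bond order at the transition state, on average: by that measure (under 40% early, over 60% late) it is early; where it lies on the way, in per cent of the stretch, is another measure.

Take the atom pairs N5-C8 and N4-C1 at this saddle point. In the calculation, 42% into the stretch of the path in which the bonds change, the electronic energy at B3LYP-D3(BJ)/def2-SVP in the gas phase stands at 14.1 kcal/mol above the complex of the two partners; N5-C8 is 1.84 Å long (bond order 0.54), N4-C1 is 2.49 Å long (0.18). Which of the two new bonds has come further here? At the transition state, N4-C1 is less advanced than N5-C8.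

How high is the barrier, then? The calculation arrives at a barrier in electronic energy above the complex of the two partners at B3LYP-D3(BJ)/def2-SVP in the gas phase that comes to 14.1 kcal/mol. Beside it stands a barrier in electronic energy above the complex of the two partners at ωB97M-V/def2-TZVP//B3LYP-D3(BJ)/def2-SVP in the gas phase that comes to 19.7 kcal/mol.

Do the two bonds change together, or one after the other? Along the path N5-C8 changes before N4-C1. Where does each of them reach the midpoint of its change? N5-C8 reaches half of its change at 40% of the stretch of the path in which the bonds change, and N4-C1 reaches half of its change at 72% of that stretch. Along the path the bonds change in one stage.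

Now turn again to N5-C8 and N4-C1. Along the computed path, 97% into the stretch of the path in which the bonds change, the electronic energy at B3LYP-D3(BJ)/def2-SVP in the gas phase stands at 3.5 kcal/mol below the complex of the two partners; N5-C8 is 1.47 Å long (bond order 0.98), N4-C1 is 1.57 Å long (0.88). As computed, the point at 97% of that stretch is not the path's end: its energy stands 22.3 kcal/mol above the minimum at the product end of the path. The calculation shows a reaction energy in electronic energy between the minima at the two ends of the path at B3LYP-D3(BJ)/def2-SVP in the gas phase that comes to -25.8 kcal/mol.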